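Two methylene groups flank a sulfonyl sulfur, and a trifluoromethyl group and a para-fluorophenyl group sit on the alkene carbons of the ring in the reaction as drawn, `O=[S:5]1(=O)[CH2:9][C:8](c2ccc(F)cc2)=[C:1](C(F)(F)F)[CH2:2]1>>O=[S:5]=O.Fc1ccc([C:8](=[CH2:9])[C:1](C(F)(F)F)=[CH2:2])cc1`. As drawn, from left to right, this step is a cheletropic loss of sulfur dioxide from a 3-sulfolene to a diene.

The ring of the reactant holds five atoms, joined in the sequence S5, C9, C8, C1, C2 and back to S5. S5 carries two doubly bonded oxygen atoms, and both remain on that sulfur in the product. C9 and C2 are methylene carbons, each with two hydrogens and each bonded to S5. Between them lies the one carbon-carbon double bond of the ring, C8-C1. C8 bears the para-fluorophenyl group, with the fluorine opposite the point of attachment on the benzene ring. C1 bears the trifluoromethyl group. No hydrogen stands on C8 or C1, so each of these alkene carbons has three carbon neighbours. No atom carries a formal charge as drawn.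

Two bonds break in this step: C9-S5 and C2-S5. Both join the sulfur to a ring methylene. C9-C8 rises to a double bond, C1-C2 rises to a double bond, and C8-C1 drops to a single bond. S5 now bears its two oxygens alone, as a separate molecule. What is new in the organic product is an open chain of four carbons with two terminal double bonds: C9 and C2 are its methylene ends, and the para-fluorophenyl and trifluoromethyl groups stand on its two inner carbons. No new bond joins C9 to C2, and no new ring appears.

Barriers from the reactant at its lowest located minimum, in electronic energy, in the gas phase, on geometries optimised at B3LYP-D3(BJ)/def2-SVP. At B3LYP/def2-SVP this step's barrier is 21.1 kcal/mol, at B3LYP-D3(BJ)/def2-SVP 20.3 kcal/mol: a move by -0.8 kcal/mol. That move has a median of 0.0 kcal/mol in its class (477 steps computed alike) and runs from -1.0 kcal/mol to +1.1 kcal/mol in eight of ten: this step lies inside that span. A small median move, 0.0 kcal/mol: on a next step of this class computed alike allow for 1.1 kcal/mol around the barrier at B3LYP/def2-SVP with the median added: so near the sum came to the barrier at B3LYP-D3(BJ)/def2-SVP in eight of ten or more of these steps. For this step the sum is 21.1 kcal/mol and the barrier at B3LYP-D3(BJ)/def2-SVP 20.3 kcal/mol: 0.8 kcal/mol apart, within the allowance. With the geometries unchanged, a better level, ωB97M-V/def2-TZVP, gives this step a barrier of 34.5 kcal/mol.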